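`COC(OC)[CH-:8][S@+:4](C)[CH2:2][CH:1]=[CH2:9]`

Notes for later, straight from the drawing. On the left, the carbanion carbon C8 bears one hydrogen and a dimethoxymethyl group and is bonded to the sulfonium sulfur S4. S4 also carries a methyl group and an allyl group, attached through its methylene carbon C2; the alkene of that allyl group joins C1 to the methylene end C9. The reaction as drawn: `COC(OC)[CH-:8][S@+:4](C)[CH2:2][CH:1]=[CH2:9]>>COC(OC)[C@@H:8]([CH2:9][CH:1]=[CH2:2])[S:4]C`. The step drawn here, read from left to right, is a [2,3]-sigmatropic rearrangement of an allylic sulfonium or ammonium ylide.

The left side is a sulfonium ylide, with a formal plus on S4 and a formal minus on C8, and neutral overall. The right side is an uncharged thioether with no formal charges, in which S4 has just two carbon partners, its methyl group and C8. C9-C8 is the new bond, and it links the ylide carbon to the old methylene end of the alkene. C2-S4 breaks. C9-C1 drops to a single bond, and C1-C2 rises to a double bond, which makes C2 the methylene end of the product's allyl group. In the product, C8 has four different neighbours: hydrogen, the dimethoxymethyl carbon, S4 and C9. The drawing assigns a configuration at S4 on the left and at C8 on the right.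

A reaction energy is the difference between the reactant and the product, each at its lowest located minimum; one set of geometries, optimised at B3LYP-D3(BJ)/def2-SVP, serves both levels; the energies are electronic, in the gas phase. For this step the calculation gives a reaction energy of -50.5 kcal/mol at B3LYP-D3(BJ)/def2-SVP and of -45.2 kcal/mol at B3LYP-D3(BJ)/def2-TZVP: a shift of +5.3 kcal/mol. Over 43 counted steps of this class, the median shift is +5.6 kcal/mol, with eight of ten between +1.6 kcal/mol and +6.2 kcal/mol; this step is among those counted and lies inside that span. As to a further step of the class, the class's rule gives that step's reaction energy at B3LYP-D3(BJ)/def2-TZVP as the one at B3LYP-D3(BJ)/def2-SVP plus 5.6 kcal/mol, usually to within 4.0 kcal/mol, that span's farthest reach from its median; such a margin covers the move from one level to the other and says nothing of the error left at the second. Worked on this step, -50.5 kcal/mol plus 5.6 kcal/mol makes -44.9 kcal/mol; the calculation at B3LYP-D3(BJ)/def2-TZVP has -45.2 kcal/mol, 0.3 kcal/mol away, inside the margin.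

How often such an estimate holds was counted on some computed cases of the class; for further cases it may hold less often.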